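What does the transition state of `COc1cc[n:5]cc1.C[CH:8](C)[Br:2]>>COc1cc[n+:5]([CH:8](C)C)cc1.[Br-:2]` look like, and how much energy does it take to reach it?

The forecaster reasoned that the methoxy group opposite the ring nitrogen should make N5 a better nucleophile than the nitrogen of the unsubstituted ring, and that this should ease the barrier somewhat. The two methyl groups on C8 were expected to stand in the way of an approach from the back and to push the barrier up. Bromide was expected to leave readily. The polar medium should ease the separation of charge as well. The forecaster judged these effects against one another, and it reasoned its way to a single value for the barrier. The forecaster expected C8-Br2 to be stretched at the transition state because charge would be separating there, and it expected N5-C8 to remain long. The forecaster reasoned that ions arising from neutral molecules should place the transition state somewhat past the midpoint. The forecaster argued that the good nucleophile and the supporting medium would keep it from being clearly late, and it concluded that the transition state would be central.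

Let us now look at what the structures themselves show, and then at what the calculation adds. As drawn, from left to right, this step is a Menshutkin-type alkylation of an azine at nitrogen by an alkyl halide. Partner A is `COc1cc[n:5]cc1`, which bears N5, and partner B is `C[CH:8](C)[Br:2]`, which bears Br2 and C8. Read the drawing from left to right: N5 is a ring atom with no charge, C8 carries two methyl groups and Br2, and on the product side N5 bears a formal positive charge while bromide stands alone as an anion. N5-C8 forms and C8-Br2 breaks. Those two bonds are what we follow.

Take the energy next. What follows is electronic energy at ωB97M-V/def2-TZVP on geometries from B3LYP-D3(BJ)/ma-def2-SVP (with p functions on hydrogen) in a conductor-like polarizable continuum model of acetonitrile wherever nothing else is named, with each barrier counted from the separated molecules; the geometries were optimised in that medium too. Keeping the structures of the saddle point and of the minima on both sides as B3LYP-D3(BJ)/ma-def2-SVP (with p functions on hydrogen) gave them, the barrier in electronic energy above the separated molecules in a conductor-like polarizable continuum model of acetonitrile is 11.2 kcal/mol at B3LYP-D3(BJ)/ma-def2-SVP (with p functions on hydrogen), 17.8 kcal/mol at M06-2X/def2-TZVP, 16.1 kcal/mol at PBE0-D3(BJ)/def2-TZVP, 17.2 kcal/mol at ωB97X-D/def2-TZVP and 17.0 kcal/mol at ωB97M-V/def2-TZVP. The blind forecast of 23.0 kcal/mol for the barrier in electronic energy above the separated molecules at ωB97M-V/def2-TZVP//B3LYP-D3(BJ)/ma-def2-SVP (with p functions on hydrogen) in a conductor-like polarizable continuum model of acetonitrile came out 6.0 kcal/mol too high.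

Next, what does each molecule pay to take up its shape at the saddle point? The electronic distortion energy of partner B at B3LYP-D3(BJ)/ma-def2-SVP (with p functions on hydrogen) in a conductor-like polarizable continuum model of acetonitrile, 18.2 kcal/mol, is larger than that of partner A, 0.2 kcal/mol. Against that cost stands an electronic interaction energy of -7.1 kcal/mol between the two distorted partners at the transition state at B3LYP-D3(BJ)/ma-def2-SVP (with p functions on hydrogen) in a conductor-like polarizable continuum model of acetonitrile. On the orbital side of the meeting, the gap from the HOMO of partner A to the LUMO of partner B at B3LYP-D3(BJ)/ma-def2-SVP (with p functions on hydrogen), 6.5 eV, is smaller than the gap from the HOMO of partner B to the LUMO of partner A at B3LYP-D3(BJ)/ma-def2-SVP (with p functions on hydrogen), 6.9 eV. For the whole step, from one side of the arrow to the other, the calculation arrives at a reaction energy of -20.7 kcal/mol in electronic energy between the separate, relaxed molecules of the two sides at ωB97M-V/def2-TZVP//B3LYP-D3(BJ)/ma-def2-SVP (with p functions on hydrogen) in a conductor-like polarizable continuum model of acetonitrile.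

Now the shape of the saddle point itself. The optimised structure has a single imaginary frequency of 308i cm-1. Within that motion, N5-C8 makes up 52% of the stretching of the two forming and breaking bonds in the imaginary mode, and C8-Br2 makes up 48% of the stretching of the two forming and breaking bonds in the imaginary mode.

Begin with the new bond, which the calculation has at N5-C8 at 2.39 Å at the transition state. The forecast of 2.15 Å for N5-C8 came out 0.24 Å too short. The path then carries this bond on to N5-C8 at 1.50 Å at the product end of the path. Turn to the bond that breaks, which sets out from C8-Br2 at 2.03 Å at the reactant end of the path. At the saddle point it has opened to C8-Br2 at 2.62 Å at the transition state. The forecast of 2.45 Å for C8-Br2 came out 0.17 Å too short.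

How far has each bond come by that point? By bond order is meant the Wiberg bond order in the IAO basis, at B3LYP-D3(BJ)/ma-def2-SVP (with p functions on hydrogen). The saddle point carries a bond order of 0.20 for N5-C8 at the transition state alongside a bond order of 0.40 for C8-Br2. N5-C8 has made 21% of its change in bond order, and C8-Br2 has made 56% of its change in bond order. For the pair, on average the two forming and breaking bonds stand at 39% of their change in bond order. On the position of the saddle point along the path, the blind forecast that the transition state would be central does not hold: this is an early transition state.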